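Look at the bonds in `COC(=O)c1ccc([C@@H:6]2[CH2:5][CH:9]=[N:1]2)cc1>>COC(=O)c1ccc(/[CH:6]=[N:1]\[CH:9]=[CH2:5])cc1`: C5-C6 breaks, and it is the only bond lost outright. C5-C9 rises to a double bond, N1-C6 rises to a double bond, and C9-N1 drops to a single bond. The step drawn here, read from left to right, is a four-electron ring opening of a 1-azetine. The starting material is a ring of four atoms, carrying a benzene ring with a methyl ester at the para position. The aryl group stands on C6, and the drawn stereocentre there is gone in the open-chain product.

How high is the saddle point between the two structures? From where is that height counted? Does the figure move when the method behind the energy changes? And where does the step end, relative to the ring? Anyone planning around this compound needs those answers before quoting a barrier.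

A figure needs its terms stated: unless something else is named, an energy here is an electronic energy at ωB97M-V/def2-TZVP on geometries from B3LYP-D3(BJ)/def2-SVP in the gas phase, and a barrier is counted from the reactant at its lowest located minimum. On those terms, the ring opening faces a barrier of 38.9 kcal/mol in electronic energy above the reactant at its lowest located minimum at ωB97M-V/def2-TZVP//B3LYP-D3(BJ)/def2-SVP in the gas phase.

Only one molecule goes in, so there is no pair of partners to separate and no complex to count from. The reactant end of the path is still a place to count from. The same saddle point, taken from there, carries a barrier of 38.8 kcal/mol in electronic energy above the minimum at the reactant end of the path at ωB97M-V/def2-TZVP//B3LYP-D3(BJ)/def2-SVP in the gas phase.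

Next comes the method behind the energy. With the saddle point and the minima on both sides kept as optimised at B3LYP-D3(BJ)/def2-SVP, the barrier in electronic energy above the reactant at its lowest located minimum in the gas phase comes to 34.1 kcal/mol at B3LYP-D3(BJ)/def2-SVP, 34.4 kcal/mol at B3LYP-D3(BJ)/6-31G(d), 38.4 kcal/mol at M06-2X/6-311+G(d,p), 39.8 kcal/mol at ωB97X-D/6-311+G(d,p) and 38.9 kcal/mol at ωB97M-V/def2-TZVP. Each of those figures can be set against the one from the level that made the geometries, so take them one swap at a time. For the first swap, in electronic energy in the gas phase, the change from B3LYP-D3(BJ)/def2-SVP to B3LYP-D3(BJ)/6-31G(d)//B3LYP-D3(BJ)/def2-SVP moves the barrier, counted from the reactant at its lowest located minimum, by 0.3 kcal/mol, which counts as about the same. For the second, in electronic energy in the gas phase, the change from B3LYP-D3(BJ)/def2-SVP to M06-2X/6-311+G(d,p)//B3LYP-D3(BJ)/def2-SVP raises the barrier, counted from the reactant at its lowest located minimum, by 4.3 kcal/mol. For the third, in electronic energy in the gas phase, the change from B3LYP-D3(BJ)/def2-SVP to ωB97X-D/6-311+G(d,p)//B3LYP-D3(BJ)/def2-SVP raises the barrier, counted from the reactant at its lowest located minimum, by 5.7 kcal/mol.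

That leaves the end of the path, the open chain `[CH2:5]=[CH:9]/[N:1]=[CH:6]\c1ccc(C(=O)OC)cc1`. Its double bonds are C5-C9 and N1-C6, joined through C9-N1, and the ester group rides along untouched. The step shows a -7.0 kcal/mol reaction energy in electronic energy between the minima at the two ends of the path at B3LYP-D3(BJ)/def2-SVP in the gas phase. The ring opening has a -1.1 kcal/mol reaction energy in electronic energy between the minima at the two ends of the path at ωB97M-V/def2-TZVP//B3LYP-D3(BJ)/def2-SVP in the gas phase.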